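In the step `COC(=O)C[N+:9](=[CH2:1])[O-:6].c1ccc([C:4]#[CH:5])nc1>>COC(=O)C[N:9]1[CH2:1][C:4](c2ccccn2)=[CH:5][O:6]1`, two bonds have to be made, C1-C4 and O6-C5. Of the bonds already drawn, C1-N9 drops to a single bond and C4-C5 drops to a double bond. The new ring counts five atoms, O6, N9, C1, C4 and C5, and it closes in the same step. The partner `[CH2:1]=[N+:9]([O-:6])CC(=O)OC` brings C1 as a methylene end, O6 on N9, and a side chain with an ester group, also on N9. The alkyne carries a 2-pyridyl group on C4 and hydrogen on C5. The second member of the pair uses `[CH:5]#[C:4]c1ccc(F)cc1` with that same partner, and a 4-fluorophenyl group takes the place on C4. The group that varies therefore stands directly on an atom that gains a bond, and next to C5, the other atom that gains one. The 2-pyridyl group has a ring nitrogen beside its point of attachment; the 4-fluorophenyl group has its fluorine opposite its point of attachment.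

What does this exchange do to the barrier? Does C1-C4, made at the carbon that bears the group, keep pace with O6-C5? Does anything shift at C5? Where does each member end?

Here the level is ωB97M-V/def2-TZVP//B3LYP-D3(BJ)/def2-SVP in the gas phase, energies are told in electronic energy and a barrier is measured from the separated molecules, save where something else is named. In the calculation, going from the 4-fluorophenyl member to the 2-pyridyl member lowers the barrier in electronic energy above the separated molecules at ωB97M-V/def2-TZVP//B3LYP-D3(BJ)/def2-SVP in the gas phase by 2.0 kcal/mol, from 11.9 kcal/mol to 9.9 kcal/mol.

The transition states come next. Charges are IAO charges and bond orders are Wiberg bond orders in the IAO basis, at B3LYP-D3(BJ)/def2-SVP. As for the place on the path, the transition state is early in both members. The bond to take up at the outset is C1-C4, at the carbon with the varied group, and then O6-C5 beside it: C1-C4 and O6-C5 are about equally far along at the transition state of the 4-fluorophenyl member. How evenly do the two new bonds change in each member? The synchronicity at the transition state of the 4-fluorophenyl member, 0.99, is larger than that at the transition state of the 2-pyridyl member, 0.93. Across the remaining measures of the saddle point, the two members are about the same in the mean share of their change in bond order that the two forming bonds have made, the charge on C1, the charge on O6 and the charge on C4, all at the transition state. At C5, the alkyne carbon next to the group's own site, the charge on C5 at the transition state of the 2-pyridyl member, -0.11 e, is more positive than that at the transition state of the 4-fluorophenyl member, -0.15 e.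

The step ends at the ring `COC(=O)CN1CC(c2ccccn2)=CO1` in one member and at `COC(=O)CN1CC(c2ccc(F)cc2)=CO1` in the other. For these two ends, the reaction energy in electronic energy between the separate, relaxed molecules of the two sides at ωB97M-V/def2-TZVP//B3LYP-D3(BJ)/def2-SVP in the gas phase for the 2-pyridyl member, -57.6 kcal/mol, is lower than that for the 4-fluorophenyl member, -53.1 kcal/mol. A second pair of barriers comes from the method behind the geometries: the barrier in electronic energy above the separated molecules at B3LYP-D3(BJ)/def2-SVP in the gas phase for the 4-fluorophenyl member, 6.1 kcal/mol, is higher than that for the 2-pyridyl member, 3.1 kcal/mol.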